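Exam question: what does the exchange of one group on the alkyne do to the barrier and the transition state when a terminal alkyne adds to the nitrone `CC1=[N+]([O-])CCC1`?

The single change is this: the alkyne `[CH:3]#[C:4]COC(F)(F)F` carries a trifluoromethoxy group where the alkyne `[CH:3]#[C:4]CCOC` carries a methoxymethyl group. In both alkynes the changed group hangs on a methylene carbon, and that methylene is bonded to C4. The changed group therefore touches no reacting atom: one carbon stands between it and C4. Everything else is the same in the two reactions, drawn as `C[C:7]1=[N+:5]([O-:9])CCC1.FC(F)(F)OC[C:4]#[CH:3]>>C[C@:7]12CCC[N:5]1[O:9][CH:3]=[C:4]2COC(F)(F)F` for the trifluoromethoxy member and `C[C:7]1=[N+:5]([O-:9])CCC1.COCC[C:4]#[CH:3]>>COCC[C:4]1=[CH:3][O:9][N:5]2CCC[C@@:7]21C` for the methoxymethyl member.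

In the nitrone, C7 carries a methyl group and is double-bonded to N5, which bears O9. C3 is the terminal alkyne carbon. C7-C4 and O9-C3 form, closing a new five-membered ring through C7, C4, C3, O9 and N5, while C7-N5 drops to a single bond and C3-C4 drops from a triple to a double bond.

Two questions are open. How high is the barrier in each member? And how far has each new bond come at the transition state?

Here the level is ωB97M-V/def2-TZVP//B3LYP-D3(BJ)/def2-SVP in the gas phase, energies are told in electronic energy and a barrier is measured from the separated molecules, save where something else is named. In the calculation, going from the methoxymethyl member to the trifluoromethoxy member lowers the barrier in electronic energy above the separated molecules at ωB97M-V/def2-TZVP//B3LYP-D3(BJ)/def2-SVP in the gas phase by 4.3 kcal/mol, from 14.0 kcal/mol to 9.7 kcal/mol.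

Now the two transition states, where bond orders are Wiberg bond orders in the IAO basis, at B3LYP-D3(BJ)/def2-SVP. C4 carries the methylene that holds the changed group, and this leads to the new bond at C4: how far has C7-C4 come? C7-C4 has covered 32% of the way to its product bond order at the transition state of the methoxymethyl member, and C7-C4 has covered 27% of the way to its product bond order at the transition state of the trifluoromethoxy member.

The new bond at the other alkyne carbon is O9-C3. The two members are about the same in the mean share of their change in bond order that the two forming bonds have made and the share of its change in bond order that O9-C3 has made, all at the transition state. How do the two new bonds stand to each other in the methoxymethyl member? O9-C3 and C7-C4 are about equally far along at the transition state of the methoxymethyl member.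

How evenly do the two bonds change across the pair? The synchronicity at the transition state of the methoxymethyl member, 0.97, is larger than that at the transition state of the trifluoromethoxy member, 0.82. And where on the path does the saddle point stand? The transition state is early in both members.

The step ends at `C[C@]12CCCN1OC=C2COC(F)(F)F` and at `COCCC1=CON2CCC[C@]12C`, and the reaction energy in electronic energy between the separate, relaxed molecules of the two sides at ωB97M-V/def2-TZVP//B3LYP-D3(BJ)/def2-SVP in the gas phase for the methoxymethyl member, -45.4 kcal/mol, is higher than that for the trifluoromethoxy member, -50.9 kcal/mol.

A second look at the barriers closes the answer: the barrier in electronic energy above the separated molecules at B3LYP-D3(BJ)/def2-SVP in the gas phase for the methoxymethyl member, 8.5 kcal/mol, is higher than that for the trifluoromethoxy member, 4.6 kcal/mol.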